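A: The forecaster's first thought went to the small ring in `[H]/N=[C:2]1\[NH:7][CH:8]1/[CH:4]=N/[H]>>[H]/N=[CH:4]/[NH:7][CH:8]=[C:2]=N`.

B: Which ring, reading only the drawing?

A: Three atoms: C2, N7 and C8. C2 carries an exocyclic imine, and C8 carries C4, an imine carbon with its own nitrogen. Across the arrow the ring is gone. C4 sits on N7, and C8 and C2 stand in a chain of cumulated double bonds that ends in the nitrogen on C2.

B: So which bonds change?

A: N7-C4 forms, C8-C4 breaks and N7-C2 breaks, while C8-C2 rises to a double bond.

B: How did the forecaster read those changes?

A: The forecaster reasoned that the ring would open at N7-C2 and that C4 would shift from C8 to N7. An imine carbon was expected to migrate through a bridged arrangement of three centres. The forecaster pictured the old bond to C8 and the new bond to N7 as both partly present. The forecaster concluded that the two distances would be alike and that the saddle point would sit at the centre of the path.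

B: And the height of the climb?

A: The forecaster argued that the ring bond would have to lengthen before bridging became favourable. It reasoned that several bonds would have to reorganise at once, and that this would cost energy. It also expected the opening of the ring and a strongly exothermic finish to keep the barrier below the cost of an unassisted shift. It guessed one figure for the barrier and one distance for both bonds.

B: What separates the two ends of the path in the calculation?

A: What follows is electronic energy at ωB97M-V/def2-TZVP on geometries from B3LYP-D3(BJ)/def2-SVP in the gas phase wherever nothing else is named, with each barrier counted from the minimum at the reactant end of the path. The step itself comes with a reaction energy of -14.5 kcal/mol in electronic energy between the minima at the two ends of the path at ωB97M-V/def2-TZVP//B3LYP-D3(BJ)/def2-SVP in the gas phase.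

B: And the climb?

A: Keeping the structures of the saddle point and of the minima on both sides as B3LYP-D3(BJ)/def2-SVP gave them, the barrier in electronic energy above the minimum at the reactant end of the path in the gas phase is 70.4 kcal/mol at B3LYP-D3(BJ)/def2-SVP, 67.9 kcal/mol at M06-2X/def2-TZVP and 68.8 kcal/mol at ωB97M-V/def2-TZVP. The blind forecast of 38.0 kcal/mol for the barrier in electronic energy above the minimum at the reactant end of the path at ωB97M-V/def2-TZVP//B3LYP-D3(BJ)/def2-SVP in the gas phase lies 30.8 kcal/mol under the calculated value.

B: Is the top a true saddle?

A: The structure there has a single imaginary frequency of 706i cm-1.

B: Which bonds carry that motion?

A: Of the stretching of the three forming and breaking bonds in the imaginary mode, C8-C4 makes up 49%. Of the stretching of the three forming and breaking bonds in the imaginary mode, N7-C4 makes up 47%.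

B: And the ring bond?

A: Of the stretching of the three forming and breaking bonds in the imaginary mode, N7-C2 makes up 4%.

B: Then the distances. Take the bond that breaks at C8.

A: The optimised structures have a C8-C4 distance of 1.49 Å at the reactant end of the path and a C8-C4 distance of 1.74 Å at the transition state. The forecast of 1.95 Å for C8-C4 is 0.21 Å longer than the calculated value.

B: Now the new bond on C4.

A: This time the calculation has an N7-C4 distance of 1.36 Å at the product end of the path and an N7-C4 distance of 1.59 Å at the transition state. The forecast of 1.95 Å for N7-C4 is 0.36 Å longer than the calculated value.

B: What of N7-C2?

A: Here the distances are an N7-C2 distance of 1.37 Å at the reactant end of the path and an N7-C2 distance of 1.49 Å at the transition state.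

B: Do the atoms change their charges on the way?

A: By bond order is meant the Wiberg bond order in the IAO basis, by charge the IAO charge, at B3LYP-D3(BJ)/def2-SVP. At the migrating carbon the calculation has C4 with a charge of 0.04 e at the reactant end of the path and C4 with a charge of 0.15 e at the transition state. On the receiving atom there are N7 with a charge of -0.37 e at the reactant end of the path and N7 with a charge of -0.27 e at the transition state. Next comes the atom that C4 leaves, C8 with a charge of -0.07 e at the reactant end of the path and C8 with a charge of -0.18 e at the transition state.

B: Now the bond orders.

A: The three bonds stand at a bond order of 0.67 for N7-C4, a bond order of 0.59 for C8-C4 and a bond order of 0.84 for N7-C2. Beside them stands a bond order of 1.11 for C8-C2. The bond order of N7-C2 at the transition state, 0.84, is larger than that of C8-C4, 0.59.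

B: How far has each of the three come?

A: N7-C4 has covered 56% of the way to its product bond order at the transition state, and C8-C4 has covered 42% of the way to its product bond order. N7-C2 has covered 25% of the way to its product bond order.

B: And how do they run along the path?

A: Along the path the bonds change in one stage. Along the path N7-C2 lags behind N7-C4. The forecaster's guess that the ring bond would go first, ahead of the bridging, does not hold.

B: Where on the path, then, is the saddle point?

A: The three forming and breaking bonds have made 41% of their change in bond order on average at the transition state. The blind forecast that the transition state would be central holds: the saddle point is central.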